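`C[C:6]1=[N+:2]([O-:7])CCC1.C[C:4]([N+](=O)[O-])=[CH2:5]`

You asked: what happens to this nitrone cycloaddition when the formyl group on C4 is exchanged for a nitro group?

Let us begin with the drawing. The nitro member runs as `C[C:6]1=[N+:2]([O-:7])CCC1.C[C:4]([N+](=O)[O-])=[CH2:5]>>C[C@:6]12CCC[N:2]1[O:7][CH2:5][C@:4]2(C)[N+](=O)[O-]`, and the formyl member is the same reaction with `[CH2:5]=[C:4](C)C=O` as the alkene. In both, the nitrone `C[C:6]1=[N+:2]([O-:7])CCC1` has a methyl group on C6 and its oxygen O7 on N2. The alkene has a methyl group and the varied group on C4, while C5 is a bare methylene end. Two bonds form, C6-C4 and O7-C5. The one change sits directly on a reacting atom, C4, and C5 stands next to it.

What would one foresee from these structures alone? The forecaster reasoned that the nitrone would attack the alkene as a nucleophile, and that the pull of the group on C4 would govern the barrier. The forecaster thought the nitro group a much stronger acceptor than the formyl group. It also expected the nitro group to take up more room at C4. The forecaster judged that penalty to be smaller than the electronic gain. It expected the nitro member to have the lower barrier, and it guessed a figure for the gap.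

Unless the sentence names something else, read every energy as electronic energy at ωB97M-V/def2-TZVP on geometries from B3LYP-D3(BJ)/def2-SVP in the gas phase and every barrier as measured from the separated molecules. The members are compared by their exo transition states, and the endo ones are left out. Taking the two barriers, the blind forecast that the nitro member would have the lower barrier holds: the barrier in electronic energy above the separated molecules at ωB97M-V/def2-TZVP//B3LYP-D3(BJ)/def2-SVP in the gas phase for the nitro member, 7.3 kcal/mol, is lower than that for the formyl member, 11.2 kcal/mol. The blind forecast of 2.5 kcal/mol for the gap by which the nitro member would lie below the other, both barriers taken in electronic energy above the separated molecules at ωB97M-V/def2-TZVP//B3LYP-D3(BJ)/def2-SVP in the gas phase, came out 1.4 kcal/mol too small, which counts as a hit. From the formyl member to the nitro member, the barrier in electronic energy above the separated molecules at ωB97M-V/def2-TZVP//B3LYP-D3(BJ)/def2-SVP in the gas phase of the nitro member lies 3.9 kcal/mol below that of the formyl member.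

Now look at each transition state, one bond at a time. The changed group stands on C4. The bond to ask about next is C6-C4. In the optimised structures, C6-C4 at the transition state of the formyl member, 2.38 Å, is shorter than that bond at the transition state of the nitro member, 2.49 Å. By bond order is meant the Wiberg bond order in the IAO basis, at B3LYP-D3(BJ)/def2-SVP. Counted that way, the share of its change in bond order that C6-C4 has made at the transition state of the nitro member, 26%, is smaller than that at the transition state of the formyl member, 33%.

The other new bond is O7-C5, at the neighbour of C4. Its length comes next: O7-C5 at the transition state of the formyl member, 1.75 Å, is longer than that bond at the transition state of the nitro member, 1.71 Å. As for its bond order, the share of its change in bond order that O7-C5 has made at the transition state of the formyl member, 61%, and that at the transition state of the nitro member, 63%, are about the same.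

Inside each member the two bonds can be set against each other. O7-C5 is further along than C6-C4 at the transition state of the formyl member, and at the transition state of the nitro member, C6-C4 is less advanced than O7-C5. Seen along the path, the transition state is central in both members. At the product end of the step, the reaction energy in electronic energy between the separate, relaxed molecules of the two sides at ωB97M-V/def2-TZVP//B3LYP-D3(BJ)/def2-SVP in the gas phase for the nitro member, -27.0 kcal/mol, is lower than that for the formyl member, -22.5 kcal/mol. A second pair of barriers completes the energies: the barrier in electronic energy above the separated molecules at B3LYP-D3(BJ)/def2-SVP in the gas phase for the nitro member, 3.1 kcal/mol, is lower than that for the formyl member, 7.7 kcal/mol.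

Does the barrier go along with the C6-C4 distance at the transition state here?

In this pair the lower barrier in electronic energy above the separated molecules at ωB97M-V/def2-TZVP//B3LYP-D3(BJ)/def2-SVP in the gas phase goes with the longer C6-C4 distance at the transition state.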